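The path starts at its reactant end with two molecules whose drawn bonds are all still in place, and the reaction as drawn is `[N-:1]=[N+:5]=[O:8].CCO[C:9]1=[CH:2]CCC1>>CCO[C@@:9]12CCC[C@@H:2]1[O:8][N:5]=[N:1]2`. As drawn, from left to right, this step is a 1,3-dipolar cycloaddition of nitrous oxide to an alkene. Nitrous oxide is a chain of three atoms, N1, N5 and O8, with N5 in the middle. It is drawn with a double bond on each side of N5, with the formal positive charge on N5 and the formal negative charge on N1. The alkene is a ring of five carbon atoms that holds one double bond, C2-C9. C9 carries the ethoxy group, through its oxygen, and C2 carries one hydrogen; the other three ring atoms are methylene groups.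

Comparing the two sides of the drawing gives the bond changes. Two bonds form: O8-C2 and N1-C9. The two ends of the chain, O8 and N1, are thus the atoms that bond to the alkene, and N5 takes on no new partner. C2-C9 drops to a single bond, and O8-N5 drops to a single bond, while N1-N5 is drawn double on both sides. The formal charges are gone on the right-hand side. The product holds a second ring of five atoms, fused to the old one. That ring runs through C2, C9, N1, N5 and O8. The ethoxy group stays on C9, which now carries N1 as well, while O8 ends up on C2, the carbon that keeps its hydrogen.

Energies are given in electronic energy at B3LYP-D3(BJ)/def2-SVP in the gas phase and a barrier is counted from the complex of the two partners, unless something else is named. The bond orders are of Wiberg's kind, in the IAO basis and the charges are IAO charges. The path has a single stage.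

How high is the transition state? The calculation finds a barrier of 29.9 kcal/mol at B3LYP-D3(BJ)/def2-SVP in the gas phase, in electronic energy, above the complex of the two partners. Beside it stands a barrier of 34.4 kcal/mol at ωB97M-V/def2-TZVP//B3LYP-D3(BJ)/def2-SVP in the gas phase, in electronic energy, above the complex of the two partners.

Where does the transition state lie? 44% of the stretch of the path in which the bonds change lies before the transition state. Judged by how far the bond changes have come, the transition state is early. Attention goes to O8-C2 and N1-C9: the point at 44% of the stretch of the path in which the bonds change has an electronic energy at B3LYP-D3(BJ)/def2-SVP in the gas phase of 29.9 kcal/mol above the complex of the two partners, with 2.06 Å for O8-C2 (bond order 0.35), 2.06 Å for N1-C9 (0.39). The bonds to look at next are again O8-C2 and N1-C9: the point at 77% of that stretch has an energy of 16.0 kcal/mol, with 1.73 Å for O8-C2 (bond order 0.73), 1.74 Å for N1-C9 (0.73). The path goes on beyond the point at 77% of that stretch: the energy there is still 20.7 kcal/mol above the minimum at the product end of the path. The step carries a -4.7 kcal/mol reaction energy at B3LYP-D3(BJ)/def2-SVP in the gas phase, in electronic energy, between the minima at the two ends of the path.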